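`COC(=O)[N-:3]/[N+:2](C)=[N:4]/C.COC(=O)[CH:5]=[CH2:6]>>COC(=O)[N:3]1[N:2](C)[N:4](C)[C@H:5](C(=O)OC)[CH2:6]1`

`COC(=O)[N-:3]/[N+:2](C)=[N:4]/C.C[CH:5]=[CH2:6]>>COC(=O)[N:3]1[N:2](C)[N:4](C)[C@H:5](C)[CH2:6]1`

The two reactions shown share their class: either one, taken from left to right as drawn, is a 1,3-dipolar cycloaddition of an azimine to an alkene.

The methoxycarbonyl member and the methyl member share one left-hand partner, the azimine with the chain N3-N2-N4. Its middle atom N2 carries a methyl group and a formal positive charge. The end atom N3 carries a methoxycarbonyl group and a formal negative charge, and the end atom N4 carries a methyl group and is joined to N2 by a double bond. The other molecule on the left-hand side of each member is an alkene with the double bond C5-C6, in which C6 is a methylene end and C5 bears one hydrogen and the group that varies. The right-hand side of each member is a single neutral molecule, a five-membered ring of the atoms N3, N2, N4, C5 and C6. Two bonds are new there: N4-C5 forms and N3-C6 forms. N4-N2 drops to a single bond, C5-C6 drops to a single bond, and the formal charges on N2 and N3 are gone. The one changed group is the substituent on C5: a methoxycarbonyl group in the methoxycarbonyl member, a methyl group in the methyl member. On both sides it stands directly on C5, an atom whose bonds change. In the ring, C5 is bonded to N4 and C6, and the group stands next to both of these atoms.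

Lower means more negative or less positive, and a lower member is named only where the two differ by more than 1.0 kcal/mol; right-hand side less left-hand side, taken between the separate, relaxed molecules of the two sides: that is either member's reaction energy; the four reaction energies are computed at B3LYP-D3(BJ)/def2-SVP for the gas phase; reactants and products keep the structures optimised at B3LYP-D3(BJ)/def2-SVP, where their harmonic frequencies are computed as well; the zero-point-corrected energy of a molecule is its electronic energy together with what its harmonic vibrations hold at absolute zero. Taken in electronic energy, the reaction energy is -41.9 kcal/mol in the methoxycarbonyl member's case and -47.3 kcal/mol in the methyl member's; the two differ by 5.4 kcal/mol, with the methyl member the lower. The methoxycarbonyl member has a reaction energy of -37.8 kcal/mol in the zero-point-corrected energy, the methyl member one of -42.5 kcal/mol; the difference comes to 4.7 kcal/mol, and the lower value belongs to the methyl member. The methyl member's reaction energy less the methoxycarbonyl member's equals the energy of an exchange on paper, in which the methyl member's reaction runs forwards and the methoxycarbonyl member's backwards. On going from electronic energy to the zero-point-corrected energy the reaction energy of the methoxycarbonyl member shifts by +4.1 kcal/mol, the one of the methyl member by +4.8 kcal/mol; the difference was -5.4 kcal/mol and becomes -4.7 kcal/mol: a change of 0.7 kcal/mol. From 222 reactions of this class 300 pairs were formed and counted: the median shift of a reaction energy is 4.7 kcal/mol in size, the median change of a difference 0.2 kcal/mol; eight in ten differences change by 0.4 kcal/mol or less; a lower member is named in electronic energy in 235 pairs; in the zero-point-corrected energy that member stays lower in 228, gives way in none, and the call is too close in 7; this pair was itself counted for the class. For a pair of the class that was not counted, the difference in the zero-point-corrected energy can be put equal to the one in electronic energy, a rule that is off by 0.4 kcal/mol or less eight times out of ten; of the 235 ranked pairs the ranking survives in 228; one reaction energy alone shifts by 4.7 kcal/mol in the median, at least double the 0.2 kcal/mol of a difference; agreement between the two settings is counted; the accuracy of the harmonic treatment is a separate matter. Held against that rule, this pair's difference changes by 0.7 kcal/mol, outside the rule's 0.4 kcal/mol; in electronic energy as in the zero-point-corrected energy, the lower reaction energy belongs to the methyl member.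

How often such an estimate holds was counted on some computed cases of the class; for further cases it may hold less often.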